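`[Pd+:5](<-[P:3](C)(C)C)(<-[P:6](C)(C)C)[C@@H:2](C(=O)OC)[CH2:1]c1ccc(Nc2[nH]c(c3ncnc-3n2)O)cc1C(F)(F)F`

Next to the metal we write P3 and P6, each carrying methyl groups, and C2, which bears a methyl ester and is bonded to C1. C1 holds H1 and an aryl ring, with a trifluoromethyl group beside the ring's attachment point and an amino link out to a fused ring system. Here is the step on our board: `[Pd+:5](<-[P:3](C)(C)C)(<-[P:6](C)(C)C)[C@@H:2](C(=O)OC)[CH2:1]c1ccc(Nc2[nH]c(c3ncnc-3n2)O)cc1C(F)(F)F>>[PdH+:5]<-1(<-[CH:1](c2ccc(Nc3nc4-c(c([nH]3)O)ncn4)cc2C(F)(F)F)=[CH:2]1C(=O)OC)(<-[P:6](C)(C)C)<-[P:3](C)(C)C`. The step is the loss of a beta hydrogen from a cationic palladium alkyl to the metal. The ligands on Pd5 at the start include two trimethylphosphine ligands. At the start H1 and C1 are held by Pd5 in an agostic contact that is not drawn. As drawn, Pd5-H1 forms, and C1-H1 breaks; C1 joins Pd5 as part of the bound alkene. The whole is a cation with one charge, computed without a counterion. The source of geometries and energies is the neural network potential OrbMol v2.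

The forecaster saw the structures, the kind of step and a remark on the starting form, and no number. It reasoned that the start was already a side-on held cation, with the C1-H1 bond stretched and leaning into the open site on the metal, so most of the approach had been paid for. Only a short slide of H1 onto Pd5 seemed to remain, while C1 and C2 rotated into a side-on alkene, and a cationic metal with small, strongly donating phosphines looked ready to accept this, which pointed to a low barrier. The forecaster saw that barrier pushed up a little by the new hydride having to sit opposite a phosphine, probably P6, and by the ester and the electron-poor ring, which made the alkene a poorer donor. It also thought the bulky ortho group would twist the ring away from the metal, while conjugation of the alkene with the aryl ring and the ester offered some compensation. It therefore placed the product modestly uphill, and an uphill step suggested a late saddle, with H1 almost bonded to Pd5 and the C1-H1 bond well broken.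

Now we turn to the calculation. OrbMol v2 imitates ωB97M-V/def2-TZVPD, and a small network trained at this level on like steps corrected its electronic energies. Zero-point energy is missing from the electronic energies, and a hydrogen moves in this step. The zero is the starting minimum, with gas-phase electronic energy. The board now carries a 9.3 kcal/mol barrier. The barrier is that of one initial conformer. On the barrier the forecaster named 6.0 kcal/mol, which is 3.3 kcal/mol too low. The step ends 7.3 kcal/mol above its start. On end minus start the forecaster named 3.0 kcal/mol, which is 4.3 kcal/mol too low. In one direction, forward or back, the barrier lies near the method's error. The bound alkene ends with its two groups on opposite sides of the double bond. At the start C2 stands across Pd5 from P3, at the end the former H1 from P6; rearranged forms were not computed.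

How far has H1 left C1? Before the step C1-H1 is 1.16 Å, at the saddle point 1.77 Å. The guess of 1.50 Å for C1-H1 at the saddle point lay 0.27 Å too short. How far has H1 arrived on the metal? Pd5-H1 goes from 1.58 Å at the saddle to 1.56 Å after the step. The guess for Pd5-H1 at the saddle point, 1.62 Å, proved 0.04 Å too long. At the saddle point the angle C1-H1-Pd5 is 87°, after the step 74°. What happens to the carbon framework meanwhile? Pd5-C1 is 2.38 Å before the step and 2.30 Å at the transition state. Pd5-C2 runs from 2.04 Å through 2.17 Å in the transition structure to 2.28 Å. Before the step C2-C1 is 1.51 Å, at the transition state 1.41 Å, after the step 1.37 Å. And what do the phosphines do? Before the step Pd5-P6 is 2.26 Å, at the transition state 2.36 Å, after the step 2.40 Å. Pd5-P3 runs from 2.36 Å before the step to 2.29 Å at the transition state and to 2.25 Å after the step. We close the board here. The earlier and later steps of the cycle were not computed.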